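`CC(C)(C)[N:2](C)[CH3:1]`

Look for two bonds, N2-H1 to be made and C1-H1 to be broken, in this reaction: `CC(C)(C)[N:2](C)[CH3:1]>>CC(C)(C)[N@@H+:2](C)[CH2-:1]`. A hydrogen-nitrogen bond forms and a carbon-hydrogen bond breaks: this step and the other members of its class, steps that start from one molecule, taken from two public data sets and computed anew, share this pattern of bonds. In the steps of one class the same bonds change and the same ones share an atom; the members have at most 9 non-hydrogen atoms.

What are you looking at on the left? A neutral tertiary amine. N2 carries three carbon groups and no hydrogen: a tert-butyl group, a methyl group, and a second methyl group whose carbon is C1. What sits on C1? Three hydrogens, of which H1 is the one that moves, and N2 as its only other neighbour. Where does H1 end up? On N2, the neighbour of C1, so the two reacting heavy atoms are directly bonded to each other and no second molecule takes part. On the right you see what is new: the N-H bond, N2-H1. N2 now bears the former H1 and a formal positive charge, with four different groups around it and a defined configuration as drawn. C1 is now a methylene end with two hydrogens and a formal negative charge. What do the two formal charges come to? Zero: the product is a neutral molecule with opposite charges on adjacent atoms.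

Barriers from the minimum at the reactant end of the path, in electronic energy, in the gas phase, on geometries optimised at B3LYP-D3(BJ)/def2-SVP. At M06-2X/def2-TZVP this step's barrier is 76.5 kcal/mol, at ωB97M-V/def2-TZVP 76.1 kcal/mol: a move by -0.4 kcal/mol. Eight of ten of the 223 steps of its class computed alike show a move between -2.5 kcal/mol and 0.0 kcal/mol, with a median of -1.2 kcal/mol: this step lies inside that span. Here the allowance outweighs the class's median move, -1.2 kcal/mol; take the barrier at M06-2X/def2-TZVP of a next step computed alike and add the median of its class; the barrier at ωB97M-V/def2-TZVP should lie within 1.3 kcal/mol of that: the sum lay that near in eight of ten or more of the steps counted. Taken as it is, this step's barrier at M06-2X/def2-TZVP misses the one at ωB97M-V/def2-TZVP by 0.4 kcal/mol; adding the median gives 75.3 kcal/mol and leaves 0.8 kcal/mol: within the allowance; for this one step adding the median widens the miss. This step belongs to the 223 steps counted.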